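`Cc1cc(Oc2ccccc2)c[c:9]([N:8]=[N+:5]=[N-:1])[n:7]1`

Let me read the drawing. The starting molecule holds a six-membered ring with one nitrogen in it. That ring nitrogen is N7. C9 sits right next to N7 and carries the azide chain. The chain runs N8, N5, N1, with N8 on C9 and N1 at the free end. N5 bears a formal plus and N1 a formal minus. On the other side of N7, the ring carbon carries a methyl group. The phenoxy group stands on the ring carbon opposite N7. That settles the substituents.

Here is the step: `Cc1cc(Oc2ccccc2)c[c:9]([N:8]=[N+:5]=[N-:1])[n:7]1>>Cc1cc(Oc2ccccc2)c[c:9]2[n:8][n:5][n:1][n:7]12`. The step drawn here, read from left to right, is an azide-tetrazole ring closure.

Now I compare the two sides. The product side has a second ring, five-membered, built onto the first. Its atoms are C9, N8, N5, N1 and N7. So the free end of the chain bonds to the ring nitrogen. N7-N1 forms, and the right side of the drawing carries no formal charges. That is the bond I will follow.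

I need my terms fixed next. For energies, unless something else is named, an energy here is an electronic energy at B3LYP-D3(BJ)/def2-SVP in the gas phase and a barrier is counted from the minimum at the reactant end of the path. For bonds, bond orders are Wiberg bond orders in the IAO basis.

I go along the path now. The atoms to look at are N7 and N1. 3% into the stretch of the path in which the bonds change, the electronic energy at B3LYP-D3(BJ)/def2-SVP in the gas phase stands at 13.8 kcal/mol above the minimum at the reactant end of the path; N7-N1 is 2.45 Å long (bond order 0.09).

Where does the transition state lie? The transition state is reached at 46% of the stretch of the path in which the bonds change.

What do N7 and N1 look like there? 46% into the stretch of the path in which the bonds change, the electronic energy at B3LYP-D3(BJ)/def2-SVP in the gas phase stands at 19.5 kcal/mol above the minimum at the reactant end of the path; N7-N1 is 2.01 Å long (bond order 0.43).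

How high is the climb? It comes out as a 19.5 kcal/mol barrier at B3LYP-D3(BJ)/def2-SVP in the gas phase, in electronic energy, above the minimum at the reactant end of the path. Beside it stands a 19.2 kcal/mol barrier at ωB97M-V/def2-TZVP//B3LYP-D3(BJ)/def2-SVP in the gas phase, in electronic energy, above the minimum at the reactant end of the path.

How far has the forming bond come at the transition state? At the transition state the forming bond stands at 35% of its change in bond order; under 40% counts as early and over 60% as late, so it is early; the per cent of the stretch measures something else, the place on the way.

Where on the way does the new bond reach the midpoint of its change? N7-N1 has made half of its change by 60% of the stretch of the path in which the bonds change.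

I note the shape of the whole path as well. The path has a single stage.

I go on to the closing part of the stretch. The bond to look at here is N7-N1. 97% into the stretch of the path in which the bonds change, the electronic energy at B3LYP-D3(BJ)/def2-SVP in the gas phase stands at 5.1 kcal/mol above the minimum at the reactant end of the path; N7-N1 is 1.45 Å long (bond order 1.07).

From the point at 97% of that stretch the energy has 5.3 kcal/mol yet to fall to the minimum at the product end of the path. The calculation gives a -0.2 kcal/mol reaction energy at B3LYP-D3(BJ)/def2-SVP in the gas phase, in electronic energy, between the minima at the two ends of the path.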